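The bonds I have to make and break stand in `CC[S@:5](=O)c1cc(F)cc(F)c1.C[C:4](=[O:8])[O:7][OH:1]>>CC[S@:5](=O)(c1cc(F)cc(F)c1)=[O:1].C[C:4]([OH:8])=[O:7]`: S5-O1 and H1-O8 form, O1-H1 and O1-O7 break.

The step drawn here, read from left to right, is an oxidation of a sulfoxide to a sulfone by a peracid.

I read the left side. S5 carries an ethyl group, a ring with two fluorines and one oxygen. O1 is bonded to H1 and to O7. O7 is joined to C4, and C4 carries O8 through a double bond. Now the right side. S5 holds O1 as a second oxygen. The former H1 is on O8. O7-C4 rises to a double bond. C4-O8 drops to a single bond. So one molecule hands O1 to the other, and H1 stays with the fragment that holds C4.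

I fix the geometry next. The saddle point and the minima on both sides were optimised at B3LYP-D3(BJ)/def2-SVP in gas phase. Every other level I use is a single point on those geometries. That leaves three questions. How high is the barrier at the geometry's own level? What do the other levels give for this saddle point? How far, and which way, does each one shift the barrier?

Energies are given in electronic energy at B3LYP-D3(BJ)/def2-SVP in the gas phase, unless something else is named, and a barrier is counted from the separated molecules. I start at home, where the calculation gives a barrier of 6.7 kcal/mol in electronic energy above the separated molecules at B3LYP-D3(BJ)/def2-SVP in the gas phase.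

I take the other functional setting now. This level keeps the basis set and leaves out the dispersion term. Its single point comes to a barrier of 11.2 kcal/mol in electronic energy above the separated molecules at B3LYP/def2-SVP//B3LYP-D3(BJ)/def2-SVP in the gas phase. Then I keep the dispersion term and change the basis set. One single point yields a barrier of 5.7 kcal/mol in electronic energy above the separated molecules at B3LYP-D3(BJ)/6-31G(d)//B3LYP-D3(BJ)/def2-SVP in the gas phase. The other basis set yields a barrier of 7.7 kcal/mol in electronic energy above the separated molecules at B3LYP-D3(BJ)/def2-TZVP//B3LYP-D3(BJ)/def2-SVP in the gas phase.

Now the whole step, from left to right, in the same order of levels. I begin with a -51.8 kcal/mol reaction energy in electronic energy between the separate, relaxed molecules of the two sides at B3LYP-D3(BJ)/def2-SVP in the gas phase. Next comes a -50.7 kcal/mol reaction energy in electronic energy between the separate, relaxed molecules of the two sides at B3LYP/def2-SVP//B3LYP-D3(BJ)/def2-SVP in the gas phase. The third entry is a -54.2 kcal/mol reaction energy in electronic energy between the separate, relaxed molecules of the two sides at B3LYP-D3(BJ)/6-31G(d)//B3LYP-D3(BJ)/def2-SVP in the gas phase. The fourth is a -67.5 kcal/mol reaction energy in electronic energy between the separate, relaxed molecules of the two sides at B3LYP-D3(BJ)/def2-TZVP//B3LYP-D3(BJ)/def2-SVP in the gas phase.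

Back to the barrier, and to the shifts against the geometry's own level. I begin with the dispersion term. At B3LYP-D3(BJ)/def2-SVP, in electronic energy, the D3(BJ) dispersion term lowers the barrier, counted from the separated molecules, by 4.5 kcal/mol. Now the basis sets, one after the other. In electronic energy in the gas phase, the change from B3LYP-D3(BJ)/def2-SVP to B3LYP-D3(BJ)/6-31G(d)//B3LYP-D3(BJ)/def2-SVP moves the barrier, counted from the separated molecules, by 1.0 kcal/mol, which counts as about the same. I close with the remaining basis set. In electronic energy in the gas phase, the change from B3LYP-D3(BJ)/def2-SVP to B3LYP-D3(BJ)/def2-TZVP//B3LYP-D3(BJ)/def2-SVP moves the barrier, counted from the separated molecules, by 1.0 kcal/mol, which counts as about the same.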